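Bonds to make in `O=C1CC[N+:7](=[CH2:3])[N-:9]1.C[C:2]#[C:6]c1ccc(Cl)cc1>>C[C:2]1=[C:6](c2ccc(Cl)cc2)[CH2:3][N:7]2CCC(=O)[N:9]21`: C3-C6 and N9-C2. As drawn, from left to right, this step is a 1,3-dipolar cycloaddition of an azomethine imine to an alkyne. Start with the left-hand molecule, `[CH2:3]=[N+:7]1CCC(=O)[N-:9]1`: a five-membered ring of N7, N9, a carbonyl carbon and two methylene carbons. N7 has the positive formal charge and is double-bonded to C3, an exocyclic methylene carbon outside the ring. N9 has the negative formal charge and is bonded to N7 and to the carbonyl carbon. Its partner, `C[C:2]#[C:6]c1ccc(Cl)cc1`, is an internal alkyne: C2 carries a methyl group, and C6 carries a phenyl ring with chlorine para to the alkyne. Neither alkyne carbon has a hydrogen. On the right stands `C[C:2]1=[C:6](c2ccc(Cl)cc2)[CH2:3][N:7]2CCC(=O)[N:9]12`, a neutral molecule with no formal charges. C3-N7 drops to a single bond. C6-C2 is a triple bond on the left and a double bond on the right. The new five-membered ring runs through C2, C6, C3, N7 and N9, and it shares the nitrogen-nitrogen bond with the old ring, which gives a fused bicycle with both nitrogens at the fusion. C3 is now a ring methylene carbon bonded to N7 and C6. The aryl-bearing alkyne carbon C6 is the one joined to C3, and the methyl-bearing C2 is the one joined to N9, which also keeps its bond to the carbonyl carbon. One set of geometries, optimised at B3LYP-D3(BJ)/def2-SVP, serves both levels; a reaction energy is the difference between the separate, relaxed molecules of the two sides; all energies are electronic energies in the gas phase. From B3LYP/def2-SVP to B3LYP-D3(BJ)/def2-SVP this step's reaction energy goes from -50.9 kcal/mol to -60.5 kcal/mol; that is a shift of -9.6 kcal/mol. Among the 448 steps counted for this class, the median shift is -8.1 kcal/mol, with eight of ten between -9.6 kcal/mol and -6.9 kcal/mol; among those counted, this step lies at the lower end of that span. For a further step in this class, the estimate of the reaction energy at B3LYP-D3(BJ)/def2-SVP is the value at B3LYP/def2-SVP less 8.1 kcal/mol, usually to within 1.5 kcal/mol (how far that span reaches from its median); that margin is on the change of level alone. Applied to this step, the rule turns -50.9 kcal/mol into -59.0 kcal/mol (less 8.1 kcal/mol), against -60.5 kcal/mol at B3LYP-D3(BJ)/def2-SVP; the two values lie 1.5 kcal/mol apart, inside the margin; without the median shift the two values lie 9.6 kcal/mol apart.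

How often such an estimate holds was counted on some computed cases of the class; for further cases it may hold less often.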